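Which of the two silicon-carbon bonds has come further when this step reaches its transition state? I start with the drawing: `C[SiH:1](C)[CH2:6]/[CH:5]=[CH:4]/Cl>>C[SiH:1](C)[C@H:4](Cl)[CH:5]=[CH2:6]`. The step drawn here, read from left to right, is a 1,3-silyl shift of an allylsilane.

I read the left side. Si1 carries two methyl groups and a hydrogen, and its fourth bond goes to C6, a methylene carbon. C6 is joined to C5. C5 is double-bonded to C4, and C4 carries the chlorine. Now the right side. Si1 sits on C4, and the chlorine has stayed there too. C6 has become a terminal methylene end.

That gives me my list of changes. Si1-C4 forms. Si1-C6 breaks. C6-C5 rises to a double bond. C5-C4 drops to a single bond. I have everything the drawing can tell me, and the open questions are clear. How long are the two silicon-carbon contacts at the top of the path? How far has each bond gone? What happens to the charge on the atoms involved? What does it all cost?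

Geometry comes first. My reference points are Si1-C6 measuring 1.91 Å at the reactant end of the path and Si1-C4 measuring 1.92 Å at the product end of the path. I move to the top of the path, where the optimised structure has lengths of 2.35 Å for Si1-C4 and 2.42 Å for Si1-C6 at the transition state.

Lengths are settled, so I turn to progress. For that I need a scale: charges are IAO charges and bond orders are Wiberg bond orders in the IAO basis, at B3LYP-D3(BJ)/def2-SVP. The silicon contacts come out as Si1-C4 with a bond order of 0.24 at the transition state and Si1-C6 with a bond order of 0.22. Si1-C4 has made 27% of its change in bond order. Si1-C6 has made 76% of its change in bond order. That gives me the answer to my opening question: at the transition state, Si1-C6 is further along than Si1-C4.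

What about the three-carbon chain between them? I find C6-C5 with a bond order of 1.32 at the transition state and C5-C4 with a bond order of 1.27.

Next I place the saddle point between the two ends. On average the two forming and breaking bonds stand at 52% of their change in bond order. The calculation also gives a synchronicity of 0.52 at the transition state. This is a central transition state. I check the shape of the path as well: along the path the bonds change in one stage.

C4 bears the chlorine, and it is the atom receiving silicon. What happens to its charge? I compare C4 with a charge of -0.17 e at the reactant end of the path with C4 with a charge of -0.32 e at the transition state. Silicon is next, and for it I compare Si1 with a charge of 0.96 e at the reactant end of the path with Si1 with a charge of 1.05 e at the transition state.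

Now the cost, and I fix the convention before I quote anything: unless something else is named, barriers are counted from the minimum at the reactant end of the path and given in electronic energy, in the gas phase, at ωB97M-V/def2-TZVP//B3LYP-D3(BJ)/def2-SVP. The climb comes out as a 50.2 kcal/mol barrier in electronic energy above the minimum at the reactant end of the path at ωB97M-V/def2-TZVP//B3LYP-D3(BJ)/def2-SVP in the gas phase.

Where does the step end? Between reactant and product I get a reaction energy that comes to 1.5 kcal/mol in electronic energy between the minima at the two ends of the path at ωB97M-V/def2-TZVP//B3LYP-D3(BJ)/def2-SVP in the gas phase.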